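`CN1[CH2:5][CH:7]=[C:2](c2ccc([N+](=O)[O-])cc2)[CH2:1]1`

Next to the reacting carbons C1 and C5 stands the ring nitrogen, which carries a methyl group, and on C2 stands a para-nitrophenyl group: `CN1[CH2:5][CH:7]=[C:2](c2ccc([N+](=O)[O-])cc2)[CH2:1]1>>Cn1[cH:5][cH:7][c:2](-c2ccc([N+](=O)[O-])cc2)[cH:1]1.[H][H]`. The step drawn here, read from left to right, is a loss of dihydrogen from a five-membered ring (a 1,4-elimination across the ring).

The reactant has a five-membered ring of one nitrogen and four carbons, with one carbon-carbon double bond, between C7 and C2. Going round the ring from the nitrogen, C5 is a methylene carbon bearing H5 and another hydrogen. C7 bears one hydrogen. C2 bears the aryl group and no hydrogen. C1 is a methylene carbon again, bearing H1 and another hydrogen, and it is bonded to the nitrogen, as C5 is. The ring nitrogen has three single bonds, to C5, to C1 and to the methyl group, and it bears no hydrogen and no formal charge. The two methylene ends differ as drawn: C1 neighbours C2, which bears the aryl group, while C5 neighbours C7, which bears a hydrogen. On the benzene ring, the nitro group stands para to the bond to C2. Its nitrogen is drawn with a formal positive charge and one of its oxygens with a formal negative charge, and these are the only formal charges in the drawing. None of the bonds to the methyl, aryl or nitro groups changes in this reaction.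

H5 and H1 start on different carbons, C5 and C1, which are linked through the ring nitrogen on one side and through C7 and C2 on the other. H5-C5 breaks, C1-H1 breaks, and the new bond H5-H1 forms, giving the dihydrogen molecule. The other product is a pyrrole. Written with alternating bonds, its ring has C5-C7 risen to a double bond, C2-C1 risen to a double bond and C7-C2 dropped to a single bond, and C5 and C1 now bear one hydrogen each.

In this class one molecule passes through the saddle point; level, geometries and harmonic frequencies: B3LYP-D3(BJ)/def2-SVP; an ideal gas, 298.15 K, 1 atm; barriers count from the reactant at its lowest located minimum. Added here are the changes in zero-point energy and thermal enthalpy and the entropy term, which is minus the temperature times the change in entropy. In electronic energy 45.4 kcal/mol, in free energy 41.4 kcal/mol: this reaction's correction comes to -4.0 kcal/mol. In the 159 reactions counted for this class the median correction is -4.1 kcal/mol, four in five from -4.8 kcal/mol to -3.7 kcal/mol; here it lies inside that range. A margin of 0.7 kcal/mol around the electronic barrier less 4.1 kcal/mol took in at least four in five of these reactions: keep it for a further reaction. For this reaction the median correction gives 41.3 kcal/mol, the computed barrier 41.4 kcal/mol: a gap of 0.1 kcal/mol, inside the margin.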